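`C[C:2](C)(/[CH:7]=[CH:4]/C1OCCO1)[O:9][C:1]#[N:3]`

Start with what sits on the reacting atoms. C2 carries two methyl groups and the oxygen O9. O9 is joined to C1, the carbon of the cyano group, and N3 is the nitrogen at the other end of that group. C2 is also bonded to C7, C7 is double-bonded to C4, and C4 carries a dioxolane ring. The step as drawn: `C[C:2](C)(/[CH:7]=[CH:4]/C1OCCO1)[O:9][C:1]#[N:3]>>C[C:2](C)=[CH:7][C@@H:4](C1OCCO1)[N:3]=[C:1]=[O:9]`.

As drawn, from left to right, this step is a [3,3]-sigmatropic rearrangement of an allylic cyanate or thiocyanate to an isocyanate or isothiocyanate.

Reading the two sides: N3-C4 forms and O9-C2 breaks. C2-C7 rises to a double bond, and C7-C4 drops to a single bond. On the right, C1 is doubly bonded to both N3 and O9.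

The forecaster reasoned that O9, C1, N3, C4, C7 and C2 would make one cyclic transition state, so that the path should run in one stage with no intermediate. The forecaster argued that breaking O9-C2 would build positive character on a tertiary center supported by the two methyl groups. It thought the nitrile nitrogen a poor nucleophile and judged the dioxolane on C4 mildly electron-withdrawing, so it expected N3-C4 to lag behind O9-C2. The forecaster argued that turning the oxygen-bound cyano group into the cumulated group with nitrogen on carbon should be strongly downhill. A strongly exothermic step should have its transition state on the reactant side, so the forecaster judged it early. The forecaster thought this step facile and reasoned that the tertiary center would lower the barrier further.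

Now for the calculation. The level is B3LYP-D3(BJ)/def2-SVP in the gas phase, the energies are given in electronic energy and a barrier is counted from the minimum at the reactant end of the path, unless something else is named. Bond orders are Wiberg bond orders in the IAO basis.

On the overall course of the path, the blind forecast that the path would run in one stage holds: the path runs in one stage.

Where does the transition state lie? The transition state is reached at 37% of the stretch of the path in which the bonds change. The blind forecast that the transition state would be early does not hold: the two forming and breaking bonds have made 42% of their change in bond order at the transition state, on average: by that measure (under 40% early, over 60% late) it is central; where it lies on the way, in per cent of the stretch, is another measure.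

The climb comes out as a 16.7 kcal/mol barrier at ωB97M-V/def2-TZVP//B3LYP-D3(BJ)/def2-SVP in the gas phase, in electronic energy, above the minimum at the reactant end of the path. The path's own figure is a 10.5 kcal/mol barrier at B3LYP-D3(BJ)/def2-SVP in the gas phase, in electronic energy, above the minimum at the reactant end of the path. The blind forecast of 21.0 kcal/mol for the barrier in electronic energy above the minimum at the reactant end of the path at B3LYP-D3(BJ)/def2-SVP in the gas phase lies 10.5 kcal/mol over the calculated value.

Do O9-C2 and N3-C4 change together or one after the other? O9-C2 is half changed at 23% of the stretch of the path in which the bonds change, and N3-C4 is half changed at 71% of that stretch. The blind forecast that O9-C2 would change before N3-C4 along the path holds: along the path N3-C4 lags behind O9-C2.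

Turn to N3 and C2 on the far side of the saddle: at 51% of the stretch of the path in which the bonds change, the electronic energy at B3LYP-D3(BJ)/def2-SVP in the gas phase is 9.4 kcal/mol above the minimum at the reactant end of the path, with N3-C4 at 2.34 Å (bond order 0.25), O9-C2 at 2.33 Å (0.14). Now look at N3-C4 again, with O9-C2 beside it: at 100% of that stretch the energy is -14.8 kcal/mol, with N3-C4 at 1.54 Å (bond order 0.86), O9-C2 at 2.78 Å (0.01).

From the point at 100% of that stretch the energy has 12.2 kcal/mol yet to fall to the minimum at the product end of the path. The calculation gives a reaction energy of -27.0 kcal/mol at B3LYP-D3(BJ)/def2-SVP in the gas phase, in electronic energy, between the minima at the two ends of the path.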